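A: Start with the drawing: `CO[C@@H:8]1[CH:5]=[C:3](CC#N)[C:9]1=O>>CO/[CH:8]=[CH:5]\[C:3](CC#N)=[C:9]=O`. The reactant has a four-membered ring. The methoxy group sits on C8, which also carries one hydrogen. The cyanomethyl group sits on C3, and C3 is joined to C5 by the ring double bond. C9 carries the carbonyl oxygen and stands between C3 and C8.

B: And on the right of the arrow?

A: The ring is gone. An open chain runs from the methoxy group through C8, C5 and C3 to C9, and C9 now holds only C3 and the oxygen. C9-C8 breaks. C9-C3 rises to a double bond, C5-C8 rises to a double bond, and C3-C5 drops to a single bond. Across the double bond between C8 and C5, the drawing puts the methoxy group on the same side as C3. The step drawn here, read from left to right, is an electrocyclic ring opening of a cyclobutenone to a vinylketene.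

B: What would someone forecast for the barrier with only the drawing to go on?

A: The forecaster reasoned that a strong donor on C8 should prefer to rotate outward. It expected the lone pair of the methoxy group to avoid a repulsive overlap with the developing terminal pi lobe that way. It reasoned that the product as drawn would require the inward rotation on this path. The forecaster expected that inward turn to carry a penalty. The forecaster thought the parent opening would be the easier one, and it expected this penalty to push the barrier back up.

B: And the course of the path, with the same structures as the only guide?

A: The forecaster pictured a transition state with the breaking bond stretched and the pi system only partly reorganized. The forecaster concluded that the transition state would be central. It reasoned that the path would run in a single concerted stage through one saddle.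

B: Then let us walk along the path. How are the energies and bonds to be read?

A: Two conventions come first. Unless something else is named, an energy here is an electronic energy at B3LYP-D3(BJ)/def2-SVP in the gas phase, and a barrier is counted from the minimum at the reactant end of the path. The bond orders are of Wiberg's kind, in the IAO basis.

B: Which bond do we watch, and where is the top of the climb?

A: Watch C9-C8, the one bond drawn as breaking. The transition state comes at 50% of the stretch of the path in which the bonds change. At that saddle point, 50% into the stretch of the path in which the bonds change, the electronic energy at B3LYP-D3(BJ)/def2-SVP in the gas phase stands at 33.0 kcal/mol above the minimum at the reactant end of the path; C9-C8 is 2.12 Å long (bond order 0.41).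

B: At which point of the stretch has the breaking bond gone halfway?

A: C9-C8 is half changed at 46% of the stretch of the path in which the bonds change. For the position of the saddle, the blind forecast that the transition state would be central holds: judged by how far the bond changes have come, the transition state is central. The forecast that the path would run in one stage holds: the path runs in one stage.

B: How high is the climb, then?

A: The climb comes out as a barrier of 33.0 kcal/mol in electronic energy above the minimum at the reactant end of the path at B3LYP-D3(BJ)/def2-SVP in the gas phase. Beside it stands a barrier of 38.4 kcal/mol in electronic energy above the minimum at the reactant end of the path at ωB97M-V/def2-TZVP//B3LYP-D3(BJ)/def2-SVP in the gas phase. On the height, the blind forecast of 30.0 kcal/mol for the barrier in electronic energy above the minimum at the reactant end of the path at B3LYP-D3(BJ)/def2-SVP in the gas phase came out 3.0 kcal/mol too low.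

B: Beyond the saddle, what is there to look at?

A: The same bond, at the close of the stretch in which the bonds change. 100% into the stretch of the path in which the bonds change, the electronic energy at B3LYP-D3(BJ)/def2-SVP in the gas phase stands at 10.5 kcal/mol above the minimum at the reactant end of the path; C9-C8 is 2.58 Å long (bond order 0.07). The point at 100% of that stretch is not the path's end: its energy stands 13.4 kcal/mol above the minimum at the product end of the path. The calculation gives a reaction energy in electronic energy between the minima at the two ends of the path at B3LYP-D3(BJ)/def2-SVP in the gas phase that comes to -2.9 kcal/mol.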